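What the forecaster could see was the drawn structures and the bonds that change, along with the level and the medium, and none of the calculation's numbers. The reaction as drawn is `O=c1o[cH:4][c:1](C(F)(F)F)[cH:5][cH:2]1.C1CC1[C:8]#[CH:6]>>O=C1O[C@@H:4]2[C:1](C(F)(F)F)=[CH:5][C@H:2]1[CH:6]=[C:8]2C1CC1`. As drawn, from left to right, this step is a Diels-Alder reaction of a 2-pyrone with an alkyne. Partner A is `O=c1[cH:2][cH:5][c:1](C(F)(F)F)[cH:4]o1`, which bears C1, C2, C4 and C5, and partner B is `[CH:6]#[C:8]C1CC1`, which bears C6 and C8.

The structures can be read directly. Partner A is a six-membered ring in which the ring oxygen links the carbonyl carbon to C4, and the carbonyl carbon is also joined to C2. The four carbons C2, C5, C1 and C4 complete the ring, and the trifluoromethyl group stands on C1. In partner B the cyclopropyl group stands on C8, while C6 is the terminal carbon of the triple bond and carries a hydrogen. Two bonds form, C2-C6 and C4-C8, and the product is bicyclic, with the lactone bridge spanning C2 and C4.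

The forecaster reasoned that the trifluoromethyl group would pull electron density out of the diene. It reasoned that the cyclopropyl group would donate through conjugation with the triple bond. The alkyne should therefore act as the donor, and the diene should act as the acceptor. C6 was expected to be the more nucleophilic end of the alkyne. C2 next to the lactone carbonyl was mistakenly thought to be the more electrophilic end of the diene, which in this pyrone is C4. On that reasoning C2-C6 should be the shorter forming bond at the transition state, and C4-C8 should be the longer one. The forecaster argued that an alkyne would be a poor partner because its in-plane orbital must bend. It also expected the pyrone to pay a cost in lost ring stabilisation. The forecaster judged that these costs would make the barrier a matter of real effort for only a weak donor and a weakly withdrawing diene. The forecaster concluded that the transition state would be central.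

The optimised saddle point comes with a single imaginary frequency of 501i cm-1, and the path runs in one stage. Its first forming bond appears as a C2-C6 distance of 2.23 Å at the transition state; the forecast of 2.15 Å for C2-C6 is 0.08 Å shorter than the calculated value and counts as a hit. At the oxygen-bearing end of the ring, the structure has a C4-C8 distance of 2.21 Å. The forecast of 2.36 Å for C4-C8 is 0.15 Å longer than the calculated value and counts as a hit. For scale, the adduct has a C2-C6 distance of 1.53 Å at the product end of the path and a C4-C8 distance of 1.53 Å.

How far has the bonding changed at this point? Charges are IAO charges and bond orders are Wiberg bond orders in the IAO basis, at B3LYP-D3(BJ)/def2-SVP. The two new bonds carry a bond order of 0.33 for C2-C6 at the transition state and a bond order of 0.33 for C4-C8. The ring bonds of partner A carry a bond order of 1.41 for C5-C1, a bond order of 1.40 for C2-C5 and a bond order of 1.35 for C1-C4, and the triple bond of partner B carries a bond order of 2.42 for C6-C8. The pair of new bonds has a synchronicity of 1.00 at the transition state, and C2-C6 and C4-C8 are about equally far along at the transition state. On average the two forming bonds stand at 34% of their change in bond order at the transition state. The blind forecast that the transition state would be central does not hold: the transition state is early.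

Next come the frontier orbitals of the two molecules: the gap from the HOMO of partner A to the LUMO of partner B at B3LYP-D3(BJ)/def2-SVP, 8.2 eV, is larger than the gap from the HOMO of partner B to the LUMO of partner A at B3LYP-D3(BJ)/def2-SVP, 4.5 eV. Across the saddle point, partner B has given up 0.04 e of charge at the transition state, and partner A has taken up 0.04 e of charge at the transition state.

The energies remain. What follows is electronic energy at PBE0-D3(BJ)/def2-TZVP on geometries from B3LYP-D3(BJ)/def2-SVP in the gas phase wherever nothing else is named, with each barrier counted from the separated molecules. The whole step comes with a reaction energy in electronic energy between the separate, relaxed molecules of the two sides at PBE0-D3(BJ)/def2-TZVP//B3LYP-D3(BJ)/def2-SVP in the gas phase that comes to -43.4 kcal/mol. The climb can be split by partner: the 21.3 kcal/mol of electronic energy to distort partner A, the 13.0 kcal/mol of electronic energy to distort partner B and the electronic interaction energy of -16.7 kcal/mol between them add up to the barrier of 17.6 kcal/mol in electronic energy above the separated molecules at B3LYP-D3(BJ)/def2-SVP in the gas phase. Of the two costs, the electronic distortion energy of partner B at B3LYP-D3(BJ)/def2-SVP in the gas phase, 13.0 kcal/mol, is smaller than that of partner A, 21.3 kcal/mol. With the saddle point and the minima on both sides kept as optimised at B3LYP-D3(BJ)/def2-SVP, the barrier in electronic energy above the separated molecules in the gas phase comes to 17.6 kcal/mol at B3LYP-D3(BJ)/def2-SVP, 19.3 kcal/mol at M06-2X/6-31G(d), 22.2 kcal/mol at ωB97M-V/def2-TZVP, 23.2 kcal/mol at ωB97X-D/6-311+G(d,p) and 18.3 kcal/mol at PBE0-D3(BJ)/def2-TZVP. The blind forecast of 26.0 kcal/mol for the barrier in electronic energy above the separated molecules at PBE0-D3(BJ)/def2-TZVP//B3LYP-D3(BJ)/def2-SVP in the gas phase lies 7.7 kcal/mol over the calculated value.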